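Begin with the drawing: `O=c1o[cH:7][cH:6][cH:5][cH:4]1.C1CC1[CH:1]=[CH2:2]>>O=C1O[C@@H:7]2[CH:6]=[CH:5][C@H:4]1[C@@H:1](C1CC1)[CH2:2]2`. The ring partner is `O=c1o[cH:7][cH:6][cH:5][cH:4]1`; its C4 sits next to the lactone carbonyl carbon, and its C7 sits next to the ring oxygen. The alkene partner carries one group on C1, while C2 is a bare methylene end. In one member that group is cyclopropyl, `C1CC1[CH:1]=[CH2:2]`; in the other it is methylcarbamoyl, `CNC(=O)[CH:1]=[CH2:2]`. Two bonds form, C4-C1 and C7-C2. C1-C2 drops to a single bond, and C5-C6 rises to a double bond. The one change in the structure stands on C1, an atom that gains a new bond.

The forecaster reasoned that the cyclopropyl ring would donate only weakly through its bent bonds and would leave the alkene fairly unpolarized. That member should then have a barrier typical of an unactivated alkene. The forecaster expected the amide carbonyl of the other member to conjugate with the double bond and to lower the empty orbital of the alkene. The same group should polarize the alkene and make C2 the electron-poor end; in calling this a good partner for C7 next to the ring oxygen, the forecaster mistook C7 for the nucleophilic end of the diene, which is C4. The forecaster judged this activation moderate, with the nitrogen lone pair pushing back into the carbonyl. The forecaster concluded that the methylcarbamoyl member would have the lower barrier, and that the gap would be clear.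

Unless something else is named, an energy here is an electronic energy at ωB97M-V/def2-TZVP on geometries from B3LYP-D3(BJ)/def2-SVP in the gas phase and a barrier is counted from the separated molecules. On the barriers of the two members, the blind forecast that the methylcarbamoyl member would have the lower barrier holds: the barrier in electronic energy above the separated molecules at ωB97M-V/def2-TZVP//B3LYP-D3(BJ)/def2-SVP in the gas phase for the methylcarbamoyl member, 15.6 kcal/mol, is lower than that for the cyclopropyl member, 20.4 kcal/mol. In the calculation, the barrier in electronic energy above the separated molecules at ωB97M-V/def2-TZVP//B3LYP-D3(BJ)/def2-SVP in the gas phase of the methylcarbamoyl member lies 4.8 kcal/mol below that of the cyclopropyl member. As for the size of that gap, the blind forecast of 4.0 kcal/mol for the gap by which the methylcarbamoyl member would lie below the other, both barriers taken in electronic energy above the separated molecules at ωB97M-V/def2-TZVP//B3LYP-D3(BJ)/def2-SVP in the gas phase, came out 0.8 kcal/mol too small, which counts as a hit.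

Now the transition states, one forming bond at a time. In the transition state of the methylcarbamoyl member, the carbonyl group on the alkene is s-cis to the reacting double bond beside it. The group stands on C1. The bond to ask about here is C4-C1. By bond order is meant the Wiberg bond order in the IAO basis, at B3LYP-D3(BJ)/def2-SVP. The two members are about the same in the C4-C1 distance, the mean share of their change in bond order that the two forming bonds have made and the synchronicity, all at the transition state. At the methylene end of the alkene the bond to look at is C7-C2, and there C7-C2 at the transition state of the methylcarbamoyl member, 2.04 Å, is shorter than that bond at the transition state of the cyclopropyl member, 2.08 Å. Inside the cyclopropyl member, C4-C1 at the transition state of the cyclopropyl member, 2.36 Å, is longer than C7-C2, 2.08 Å. Inside the methylcarbamoyl member, C7-C2 at the transition state of the methylcarbamoyl member, 2.04 Å, is shorter than C4-C1, 2.35 Å.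

At the product end of the step, the reaction energy in electronic energy between the separate, relaxed molecules of the two sides at ωB97M-V/def2-TZVP//B3LYP-D3(BJ)/def2-SVP in the gas phase for the cyclopropyl member, -30.7 kcal/mol, and that for the methylcarbamoyl member, -30.8 kcal/mol, are about the same. A second look at the two barriers comes from the geometry calculations themselves, where the barrier in electronic energy above the separated molecules at B3LYP-D3(BJ)/def2-SVP in the gas phase for the cyclopropyl member, 16.4 kcal/mol, is higher than that for the methylcarbamoyl member, 11.1 kcal/mol.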